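Notes to self on a three-membered ring: at the saddle point the forming bond closes a ring of three atoms through a spectator N-H nitrogen, while the reacting atoms themselves make a ring of four, and everything below hangs on that. The step is `C[c:3]1[n:2][nH][cH:1][cH:7]1>>C[C:3]1=[CH:7][CH:1]2N[N:2]12`. The reactant `C[c:3]1[cH:7][cH:1][nH][n:2]1` is a five-membered ring with two neighbouring nitrogens, a methyl group on C3, and an N-H nitrogen that sits between N2 and C1. The product `C[C:3]1=[CH:7][CH:1]2N[N:2]12` is bicyclic, and C1 and N2 are the two atoms that both rings share.

Reading the drawn structures. C1 and N2 are unbonded in the reactant, each joined to the N-H nitrogen. C1-N2 forms, so a small ring of C1, N2 and that nitrogen closes, and what remains is a four-membered ring of C1, N2, C3 and C7. In the product C1-C7 drops to a single bond, C3-C7 rises to a double bond, and C3-N2 drops to a single bond. One new bond, three bonds reshuffled, no bond broken.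

The saddle point and the minima on both sides were optimised at B3LYP-D3(BJ)/def2-SVP; the remaining levels are single points on those geometries. Questions to carry along: how high is the climb, and how does that height move when the level is swapped?

Convention before any energy: barriers are counted from the minimum at the reactant end of the path; unless something else is named they are given in electronic energy, in the gas phase, at B3LYP-D3(BJ)/def2-SVP.

Shifts come ahead of the absolute values. Start with the dispersion term alone: at B3LYP-D3(BJ)/def2-SVP, in electronic energy, the D3(BJ) dispersion term moves the barrier, counted from the minimum at the reactant end of the path, by 0.5 kcal/mol, which counts as about the same. Next level in line: set against B3LYP-D3(BJ)/def2-SVP, M06-2X/def2-TZVP//B3LYP-D3(BJ)/def2-SVP lowers the barrier, counted from the minimum at the reactant end of the path, by 3.0 kcal/mol, both in electronic energy in the gas phase. And the one after that: set against B3LYP-D3(BJ)/def2-SVP, ωB97M-V/def2-TZVP//B3LYP-D3(BJ)/def2-SVP lowers the barrier, counted from the minimum at the reactant end of the path, by 5.1 kcal/mol, both in electronic energy in the gas phase.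

Now the barriers themselves, same order of levels. For this ring closure, on the geometries optimised at B3LYP-D3(BJ)/def2-SVP, the saddle point's and those of the minima on both sides, the barrier in electronic energy above the minimum at the reactant end of the path in the gas phase comes to 112.4 kcal/mol at B3LYP-D3(BJ)/def2-SVP, 111.9 kcal/mol at B3LYP/def2-SVP, 109.5 kcal/mol at M06-2X/def2-TZVP and 107.3 kcal/mol at ωB97M-V/def2-TZVP.

Where does the bicyclic product lie relative to the reactant? At the geometry's own level the calculation gives a reaction energy of 86.0 kcal/mol in electronic energy between the minima at the two ends of the path at B3LYP-D3(BJ)/def2-SVP in the gas phase. With the dispersion term left out it gives a reaction energy of 85.2 kcal/mol in electronic energy between the minima at the two ends of the path at B3LYP/def2-SVP//B3LYP-D3(BJ)/def2-SVP in the gas phase. The next level gives a reaction energy of 79.1 kcal/mol in electronic energy between the minima at the two ends of the path at M06-2X/def2-TZVP//B3LYP-D3(BJ)/def2-SVP in the gas phase. The last one to note down gives a reaction energy of 79.1 kcal/mol in electronic energy between the minima at the two ends of the path at ωB97M-V/def2-TZVP//B3LYP-D3(BJ)/def2-SVP in the gas phase.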